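Let me write the step down: `C/[N:6]=[CH:1]\N.N#[C:8][NH:5]N>>C[N:6]([C:8]#N)[CH:1](N)[NH:5]N`.

Two bonds have to form, C1-N5 and N6-C8. One has to break, N5-C8. And C1-N6 drops to a single bond. Now I read the atoms. In `C/[N:6]=[CH:1]\N`, C1 carries an amino group and a hydrogen, and N6 carries a methyl group. In `N#[C:8][NH:5]N`, C8 is the carbon of the cyano group, and N5 holds that group, a hydrogen and a second nitrogen. So the cyano group changes its nitrogen: it leaves N5 and ends on N6, while N5 ends on C1. In `C[N:6]([C:8]#N)[CH:1](N)[NH:5]N`, C1 holds three nitrogen atoms and a hydrogen. N6 holds the methyl group, the cyano group and C1. All four changes belong to the same step. At the saddle point the reacting atoms form a ring of four atoms: C1, N5, C8 and N6.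

Next I fix the geometry. The saddle point and the minima on both sides were optimised at B3LYP-D3(BJ)/def2-SVP in the gas phase. Every other level here is a single point on those geometries: B3LYP/def2-SVP, M06-2X/def2-TZVP and ωB97M-V/def2-TZVP. That leaves me with questions. How high is the barrier at the level of the geometry? What does each single point give for this saddle point? What does the dispersion term do? How far does each level stand from the level of the geometry?

I settle the convention. Energies are given in electronic energy at B3LYP-D3(BJ)/def2-SVP in the gas phase, unless something else is named, and a barrier is counted from the separated molecules.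

I start at the level of the geometry. The calculation places this step at a barrier of 38.8 kcal/mol in electronic energy above the separated molecules at B3LYP-D3(BJ)/def2-SVP in the gas phase. Now the single point with the dispersion term left out. That one comes to a barrier of 44.3 kcal/mol in electronic energy above the separated molecules at B3LYP/def2-SVP//B3LYP-D3(BJ)/def2-SVP in the gas phase. Two single points remain. The next one carries a barrier of 45.9 kcal/mol in electronic energy above the separated molecules at M06-2X/def2-TZVP//B3LYP-D3(BJ)/def2-SVP in the gas phase. The remaining one stands at a barrier of 45.0 kcal/mol in electronic energy above the separated molecules at ωB97M-V/def2-TZVP//B3LYP-D3(BJ)/def2-SVP in the gas phase.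

Now the shifts, in the same order. For the dispersion term, at B3LYP-D3(BJ)/def2-SVP, in electronic energy, the D3(BJ) dispersion term lowers the barrier, counted from the separated molecules, by 5.5 kcal/mol. Next in line, going from B3LYP-D3(BJ)/def2-SVP to M06-2X/def2-TZVP//B3LYP-D3(BJ)/def2-SVP, in electronic energy in the gas phase, raises the barrier, counted from the separated molecules, by 7.1 kcal/mol. And for the remaining single point, going from B3LYP-D3(BJ)/def2-SVP to ωB97M-V/def2-TZVP//B3LYP-D3(BJ)/def2-SVP, in electronic energy in the gas phase, raises the barrier, counted from the separated molecules, by 6.2 kcal/mol.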